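The bonds to be made and broken are read from the drawing `CC[C:7]#[N+:2][CH-:6][C:4](C)=[O:8]>>CC[c:7]1[n:2][cH:6][c:4](C)[o:8]1`. One bond has to form, C7-O8, and none of the drawn bonds breaks outright. Around that new bond the drawing rearranges: C4-O8 drops to a single bond, C6-C4 rises to a double bond, and C7-N2, a triple bond on the left, stands in the ring on the right. On the left, C7 carries the ethyl group and is joined to the positively charged N2. N2 is joined to the negatively charged C6, and C6 to C4, which bears the methyl group and the carbonyl oxygen O8. The new bond joins the two ends of the chain C7, N2, C6, C4, O8, so a five-membered ring closes, and the right-hand side carries neither formal charge.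

The step drawn here, read from left to right, is a ring closure of a C-acyl nitrile ylide to an oxazole.

The reactant, the saddle point and the product were optimised at B3LYP-D3(BJ)/def2-SVP, and every other level here is a single point on those structures. How high is the saddle point above the reactant? What reaction energy goes with it? How far do these numbers differ from level to level?

Unless something else is named, an energy here is an electronic energy at B3LYP-D3(BJ)/def2-SVP in the gas phase, and a barrier is counted from the reactant at its lowest located minimum. For the closure of the ring the calculation finds a barrier of 1.6 kcal/mol in electronic energy above the reactant at its lowest located minimum at B3LYP-D3(BJ)/def2-SVP in the gas phase. The step as a whole carries a -40.3 kcal/mol reaction energy in electronic energy between the separate, relaxed molecules of the two sides at B3LYP-D3(BJ)/def2-SVP in the gas phase.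

Now the single points, beginning with the two levels that keep the basis set of the optimisation. The next one yields a barrier of 1.5 kcal/mol in electronic energy above the reactant at its lowest located minimum at PBE0-D3(BJ)/def2-SVP//B3LYP-D3(BJ)/def2-SVP in the gas phase. For the step as a whole there is a -46.5 kcal/mol reaction energy in electronic energy between the separate, relaxed molecules of the two sides at PBE0-D3(BJ)/def2-SVP//B3LYP-D3(BJ)/def2-SVP in the gas phase. As for the shift, in electronic energy in the gas phase, the change from B3LYP-D3(BJ)/def2-SVP to PBE0-D3(BJ)/def2-SVP//B3LYP-D3(BJ)/def2-SVP moves the barrier, counted from the reactant at its lowest located minimum, by 0.1 kcal/mol, which counts as about the same.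

Another single point on the same structures brings a barrier of 1.5 kcal/mol in electronic energy above the reactant at its lowest located minimum at ωB97X-D/def2-SVP//B3LYP-D3(BJ)/def2-SVP in the gas phase. Beside it stands a -47.3 kcal/mol reaction energy in electronic energy between the separate, relaxed molecules of the two sides at ωB97X-D/def2-SVP//B3LYP-D3(BJ)/def2-SVP in the gas phase. Here the shift reads as follows in full: in electronic energy in the gas phase, the change from B3LYP-D3(BJ)/def2-SVP to ωB97X-D/def2-SVP//B3LYP-D3(BJ)/def2-SVP moves the barrier, counted from the reactant at its lowest located minimum, by 0.1 kcal/mol, which counts as about the same.

The remaining level has a basis set of its own as well as a functional of its own. With it the saddle point comes out at a barrier of 2.1 kcal/mol in electronic energy above the reactant at its lowest located minimum at M06-2X/def2-TZVP//B3LYP-D3(BJ)/def2-SVP in the gas phase. The step as a whole now carries a -46.7 kcal/mol reaction energy in electronic energy between the separate, relaxed molecules of the two sides at M06-2X/def2-TZVP//B3LYP-D3(BJ)/def2-SVP in the gas phase. On this last pair of structures and energies, in electronic energy in the gas phase, the change from B3LYP-D3(BJ)/def2-SVP to M06-2X/def2-TZVP//B3LYP-D3(BJ)/def2-SVP moves the barrier, counted from the reactant at its lowest located minimum, by 0.5 kcal/mol, which counts as about the same.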